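`CC(C)C[CH2:2][C:7][O:9]C`

H2-C7 has to be made and H2-C2 has to be broken in `CC(C)C[CH2:2][C:7][O:9]C>>CC(C)C/[CH:2]=[CH:7]\[O:9]C`.

As drawn, from left to right, this step is a 1,2-shift of hydrogen in a singlet carbene.

What is the reactant? It is a carbene whose divalent carbon, C7, has two partners: the oxygen O9 and the methylene carbon C2. O9 also carries a methyl group, which makes it a methoxy group on C7. No hydrogen stands on C7. C2 carries H2, a second hydrogen and an isobutyl chain.

What is the product? It is a methyl enol ether, with C2 and C7 as the two alkene carbons. C7 bears O9 and the former H2; C2 bears its remaining hydrogen and the chain. As drawn, the methoxy group and the chain stand cis across the double bond.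

What happens between the two carbons? H2 passes from C2 to C7, and C2-C7 rises to a double bond.

Only the level of the energy changes: the geometries are those of B3LYP-D3(BJ)/def2-SVP; the energies are electronic, in the gas phase; each reaction energy is taken between the reactant and the product, each at its lowest located minimum.

The reaction energy of this step is -42.1 kcal/mol at M06-2X/def2-TZVP, -39.8 kcal/mol at ωB97M-V/def2-TZVP: the reaction energy shifts by +2.3 kcal/mol.

In this class, with 117 steps counted, the shift has a median of +2.5 kcal/mol, eight of ten from +1.8 kcal/mol to +3.1 kcal/mol; among those counted, this step lies inside that span.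

As to a further step of the class, its reaction energy at M06-2X/def2-TZVP plus 2.5 kcal/mol stands for the one at ωB97M-V/def2-TZVP; the margin is 0.7 kcal/mol, that span's farthest reach from its median; the margin is on the shift between the two levels alone, not on how accurate either level is.

On this step: -42.1 kcal/mol plus 2.5 kcal/mol gives -39.6 kcal/mol; the value computed at ωB97M-V/def2-TZVP is -39.8 kcal/mol; the difference, 0.2 kcal/mol, is inside the margin.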